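`O=[C:8]1[CH2:4][C@@:9](C2CC2)(C(F)(F)F)[O:7]1`

Four bonds have to change here, C4-C9, O7-C8, C4-C8 and C9-O7, and all four stand in the reaction as drawn: `O=[C:8]1[CH2:4][C@@:9](C2CC2)(C(F)(F)F)[O:7]1>>O=[C:8]=[CH2:4].FC(F)(F)[C:9](C1CC1)=[O:7]`. As drawn, from left to right, this step is a [2+2] cycloreversion of a beta-lactone to a ketene and a carbonyl compound. The reactant, `O=[C:8]1[CH2:4][C@@:9](C2CC2)(C(F)(F)F)[O:7]1`, is a four-membered lactone ring with a cyclopropyl group and a trifluoromethyl group on it. Going round the ring, C8 is joined to C4, C4 to C9, C9 to O7, and O7 back to C8. C8 is the carbonyl carbon of the lactone: it carries a doubly bonded oxygen outside the ring and has no hydrogen. C4 is a plain methylene carbon with two hydrogens, bonded to C8 and C9. O7 is the ring oxygen, singly bonded to both of its carbon neighbours. C9 has no hydrogen either: its four bonds go to C4, O7, the cyclopropyl group and the trifluoromethyl group, and those four different partners make it the one stereocentre of the molecule. Two opposite sides of the ring are lost: C4-C9 breaks and O7-C8 breaks. C4-C8 rises to a double bond, and with the oxygen already on C8 this gives the ketene `[CH2:4]=[C:8]=O`, where C8 bears two double bonds and C4 is a terminal methylene. C9-O7 rises to a double bond, giving the ketone `[O:7]=[C:9](C1CC1)C(F)(F)F`, where C9 bears three groups and is no stereocentre. The cyclopropyl ring and the three fluorines take no part in the bond changes as drawn. Geometries from B3LYP-D3(BJ)/def2-SVP; on them electronic energies in the gas phase, barriers from the reactant at its lowest located minimum. This step's barrier reads 52.9 kcal/mol at B3LYP/def2-SVP and 52.4 kcal/mol at B3LYP-D3(BJ)/def2-SVP, a move by -0.5 kcal/mol. In its class, 161 steps computed alike, the same change comes to -0.6 kcal/mol in the median and to between -1.1 kcal/mol and 0.0 kcal/mol in eight of ten: this step lies inside that span. In eight of ten or more of these steps the class's median, added to the barrier at B3LYP/def2-SVP, gave the barrier at B3LYP-D3(BJ)/def2-SVP to within 0.6 kcal/mol: on a next step of the class computed alike allow for that much. For this step the sum is 52.3 kcal/mol and the barrier at B3LYP-D3(BJ)/def2-SVP 52.4 kcal/mol: 0.1 kcal/mol apart, within the allowance.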